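The bonds that form and break open this case, the step `[RhH2+:3]<-1<-2(<-[P:8](C(C)C)(C(C)C)CC[P:4]2(C(C)C)C(C)C)(<-[OH:7]C)<-[CH:5](=[CH2:1]1)CC1C(=O)c2ccccc2C1=[O:2]>>[RhH+:3]<-1(<-[OH:7]C)([C@@H:5]([CH3:1])CC2C(c3ccccc3C2=[O:2])=O)<-[P:8](C(C)C)(CC[P:4]1(C(C)C)C(C)C)C(C)C`. C1-H3 forms while Rh3-H3 and Rh3-C1 turn into an agostic contact. The origin of energies and geometries is a neural network potential named OrbMol v2. The alkene C5-C1 sits side-on on Rh3 and hangs, through a methylene link at C5, from a five-membered ring with a ketone group on either side, itself fused to a benzene ring. What happens here is a hydride shift from a cationic rhodium dihydride to the end carbon of a bound alkene. At the start Rh3 holds bis(diisopropylphosphino)ethane and methanol, and the system bears a single positive charge overall, and the counterion was left out. The metal also holds H3 and another hydride. The phosphorus atoms P8 and P4 are joined by an ethane bridge and form a five-membered ring with Rh3, and each bears isopropyl groups. H7 belongs to the methanol, and O2 is a ketone oxygen of the ring. In the end drawing, C5 is a stereocentre bonded to Rh3, and C1 is a methyl carbon carrying the former H3. One arrangement of the ligands was computed. At the start the alkene is already lined up with the bond from Rh3 to H3.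

How far has H3 moved from Rh3 at the top? Does C1 leave the metal once it takes H3? How does C5-C1 respond as the alkene is consumed? Does H7 stay near O2 throughout? How much energy separates the forms?

The geometry takes these up in turn, beginning at the moving hydrogen. At the outset Rh3-H3 is 1.57 Å, at the top 1.61 Å, at the finish 1.83 Å. At the outset Rh3-C1 is 2.26 Å, at the top 2.24 Å, at the finish 2.31 Å. C1-H3 is 1.19 Å at the finish, and the saddle-point length of C1-H3 is left out, as the method fixes it less well. The drawing leaves it out, but at the end H3 and C1 are still held by Rh3, an agostic contact. The angle Rh3-H3-C1 passes from 73° at the outset to about 90° at the top and to 98° at the finish. The carbon frame and the phosphorus atoms come next. C5-C1 moves from 1.38 Å through 1.42 Å at the top to 1.50 Å. At the top Rh3-C5 is 2.18 Å, at the finish 2.08 Å. At the outset Rh3-P8 is 2.40 Å, at the top 2.35 Å, at the finish 2.25 Å, and Rh3-P4 goes from 2.27 Å through 2.31 Å at the top to 2.36 Å. The methanol and the ketone follow. The contact H7···O2 is 1.8 Å at all three points.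

Energies come last. OrbMol v2 imitates ωB97M-V/def2-TZVPD; a small network trained at that level on like steps corrected its electronic energies. All values below carry that correction. Values are gas-phase electronic energy, counted from the starting form. The shift has a 2.8 kcal/mol barrier. The path began from a single starting conformer. Counted from the start, the final form is 2.7 kcal/mol lower, and the profile gives a return barrier of 5.5 kcal/mol. One barrier of the step, forward or back, is near the error of the method. Zero-point energy is missing from the electronic energies, while a hydrogen moves in this step.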